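`C[N-:4][N+:5]#[C:1]C(F)(F)F.C/[CH:8]=[CH:2]\C1CCC1`

Student: Which bonds change when this nitrile imine adds to the alkene, and what happens along the way?

Tutor: Two bonds have to be made, C1-C8 and N4-C2, in the reaction `C[N-:4][N+:5]#[C:1]C(F)(F)F.C/[CH:8]=[CH:2]\C1CCC1>>C[N:4]1[N:5]=[C:1](C(F)(F)F)[C@H:8](C)[C@@H:2]1C1CCC1`. Nothing is cut outright. C8-C2 drops to a single bond, and C1-N5 stands as a triple bond on the left and as a double bond on the right.

As drawn, from left to right, this step is a 1,3-dipolar cycloaddition of a nitrile imine to an alkene.

Let us read the structures slowly, atom by atom. On the left, N4 carries a methyl group and a formal negative charge, N5 carries a formal positive charge, and C1 carries the trifluoromethyl group. In the alkene, C8 carries a methyl group and C2 carries the cyclobutane ring, and each of the two also has one hydrogen. The chain N4, N5, C1 comes from the nitrile imine and the pair C8, C2 from the alkene. C1 is joined to C8 and N4 to C2, so a ring closes. The product on the right is a five-membered ring with two nitrogens and three carbons. No formal charge remains on N4 or N5 there, C1 keeps the trifluoromethyl group, N4 keeps its methyl group, and C8 and C2 are drawn with a set configuration.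

That is all the drawing can tell us, so now we need numbers. The level is B3LYP-D3(BJ)/def2-SVP in the gas phase, the energies are given in electronic energy and a barrier is counted from the complex of the two partners, unless something else is named. The bond orders are of Wiberg's kind, in the IAO basis.

Now the path itself. Along the path the bonds change in one stage. Start with the atoms that must meet, C1 with C8 and N4 with C2: at 2% of the stretch of the path in which the bonds change, the electronic energy at B3LYP-D3(BJ)/def2-SVP in the gas phase is 6.0 kcal/mol above the complex of the two partners, with C1-C8 at 2.70 Å (bond order 0.06), N4-C2 at 2.76 Å (0.05).

Where does the transition state lie? The transition state is reached at 30% of the stretch of the path in which the bonds change.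

How high does it stand? The calculation gives a barrier that comes to 8.7 kcal/mol in electronic energy above the complex of the two partners at B3LYP-D3(BJ)/def2-SVP in the gas phase, set beside a barrier that comes to 10.9 kcal/mol in electronic energy above the complex of the two partners at ωB97M-V/def2-TZVP//B3LYP-D3(BJ)/def2-SVP in the gas phase.

How far have the two forming bonds come at that point? At the transition state the two forming bonds stand, on average, at 21% of their change in bond order; under 40% counts as early and over 60% as late, so it is early; the per cent of the stretch measures something else, the place on the way.

Then read C1-C8 and N4-C2 again: at 50% of the stretch of the path in which the bonds change, the electronic energy at B3LYP-D3(BJ)/def2-SVP in the gas phase is 4.1 kcal/mol above the complex of the two partners, with C1-C8 at 2.07 Å (bond order 0.53), N4-C2 at 2.29 Å (0.39).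

The point at 50% of that stretch is not the path's end: its energy stands 67.4 kcal/mol above the minimum at the product end of the path. The step carries a -63.3 kcal/mol reaction energy in electronic energy between the minima at the two ends of the path at B3LYP-D3(BJ)/def2-SVP in the gas phase.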